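`N#C[C:9]#[N+:7][O-:3].FC(F)(F)Oc1ccc([C:2]#[N:6])cc1`

We begin on the board with the ring of five atoms in which the bonds change: C9, N7, O3, C2 and N6. The reaction as drawn is `N#C[C:9]#[N+:7][O-:3].FC(F)(F)Oc1ccc([C:2]#[N:6])cc1>>N#C[c:9]1[n:7][o:3][c:2](-c2ccc(OC(F)(F)F)cc2)[n:6]1`. As drawn, from left to right, this step is a 1,3-dipolar cycloaddition of a nitrile oxide to a cyano group.

Let us walk through the left-hand partner atom by atom. A cyano group stands on C9, C9 is triple-bonded to N7, N7 carries the positive formal charge, and O3, joined to N7, carries the negative one. In the other partner, C2 is triple-bonded to N6, and C2 stands on a benzene ring with a trifluoromethoxy group in the para position.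

Now we draw the ring on the right. C9 keeps its cyano group, C2 keeps its aryl group, O3 lies between N7 and C2, and N6 lies between C2 and C9. Two bonds form, C9-N6 and O3-C2, and these two close the ring.

What stays open for us is where the transition state lies, how high it stands, and in what order the two bonds change. We need our conventions on the board for that. Here energies are given in electronic energy at B3LYP-D3(BJ)/def2-SVP in the gas phase and a barrier is counted from the complex of the two partners, unless something else is named. Also, the bond orders are of Wiberg's kind, in the IAO basis.

Where does the transition state lie? 24% of the stretch of the path in which the bonds change lies before the transition state.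

How high does it stand? The calculation finds a barrier of 18.5 kcal/mol in electronic energy above the complex of the two partners at B3LYP-D3(BJ)/def2-SVP in the gas phase. Beside it we set a barrier of 19.7 kcal/mol in electronic energy above the complex of the two partners at ωB97M-V/def2-TZVP//B3LYP-D3(BJ)/def2-SVP in the gas phase.

Is this transition state early or late? Early or late is judged here by the bond orders: on average the two forming bonds have come 21% of their way at the transition state (early under 40%, late over 60%), which makes it early; the place on the way, in per cent of the stretch, is a second measure.

Let us look at C9 and N6, and at O3 and C2. Once 25% of the stretch of the path in which the bonds change lies behind, the electronic energy at B3LYP-D3(BJ)/def2-SVP in the gas phase has come to 18.4 kcal/mol above the complex of the two partners; C9-N6 measures 1.95 Å (bond order 0.37), O3-C2 measures 2.40 Å (0.18).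

Do C9-N6 and O3-C2 change together or one after the other? Along the path O3-C2 lags behind C9-N6. In the computed path, C9-N6 is half changed at 37% of the stretch of the path in which the bonds change, and O3-C2 is half changed at 68% of that stretch. The path has a single stage.

The next place to look is again the pair C9-N6 and O3-C2. Once 99% of the stretch of the path in which the bonds change lies behind, the electronic energy at B3LYP-D3(BJ)/def2-SVP in the gas phase has come to 35.9 kcal/mol below the complex of the two partners; C9-N6 measures 1.39 Å (bond order 1.20), O3-C2 measures 1.45 Å (1.03). At 99% of that stretch the path is not yet at its end: the energy there lies 11.1 kcal/mol above the minimum at the product end of the path. The step comes out with a -47.0 kcal/mol reaction energy in electronic energy between the minima at the two ends of the path at B3LYP-D3(BJ)/def2-SVP in the gas phase.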